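Beside the moving part of `c1(Cc2ccccc2)s[c:2]([NH:3][C:1]([c:5]2c3ccccc3[nH]n2)=[O:6])nc1` (compound P), the carbonyl carbon C1 holds O6 and, through C5, an indazole, whose pyrazole ring is fused to a benzene ring. The amide nitrogen N3 holds H3 and, through C2, a thiazole ring, and a benzyl group sits on the thiazole carbon bonded to sulfur. Beside the moving part of `[NH:11]([C:8](=[O:7])[c:10]1cc(CC)cc([n:9]1)-c1ccccc1)[c:12]1nn[nH]n1` (compound Q), the carbonyl carbon C8 holds O7 and, through C10, a pyridine ring that bears an ethyl group and a phenyl group. The amide nitrogen N11 holds H11 and, through C12, a tetrazole ring.

In each the step is a turn about the carbon-nitrogen bond in an N-aryl amide. In each drawing a carbonyl carbon with an aromatic ring is joined to a nitrogen with a single hydrogen and an aromatic ring. They part in the rings. C2 lies between sulfur and nitrogen, whereas C12 lies between ring nitrogens. On the carbonyl side, N9 is the pyridine atom bonded to C10, and the phenyl group sits on the ring carbon at its other side. This gives H11 a labelled ring atom to be tracked against, across the amide.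

A neural network potential named OrbMol v2 provided both energies and geometries. To follow each motion, watch which group faces the carbonyl oxygen. In the starting form C2 of compound P stands on the side of O6, and in the final form H3 does. In the starting form C1-N3 of compound P is 1.36 Å, at the top of the barrier 1.44 Å, in the final form 1.38 Å. A turn about N3-C2 of compound P comes with the motion, and the group joined through C1-C5 of compound P turns as well.

The zero is the first minimum, with gas-phase electronic energy. The rotation meets a barrier of 20.0 kcal/mol for compound P. One starting conformer of each molecule was followed. The second minimum of compound P sits 9.7 kcal/mol above the first.

The pyridine amide is read in the same order. The side of O7 of compound Q is held by C12 in the starting form and by H11 in the final form. At the top of the barrier C8-N11 of compound Q comes to 1.45 Å; it is 1.37 Å in the starting form and 1.38 Å in the final form. In the starting form the distance H11···N9 of compound Q is 2.2 Å, at the top of the barrier 2.7 Å, in the final form 3.8 Å. A turn about C10-C8 of compound Q comes with the motion, and the group joined through N11-C12 of compound Q turns as well. The passage requires a climb of 14.5 kcal/mol to the saddle point for compound Q. The step of compound Q ends 4.8 kcal/mol above its start.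

OrbMol v2 was trained to match ωB97M-V/def2-TZVPD. The profiles can now be set side by side on that footing. Each molecule has one computed transition state here, and others may exist. The comparison rests on this pair of saddle points. Compound Q passes over a barrier 5.5 kcal/mol lower than that of compound P. Thiazole faces tetrazole on the nitrogen side, and indazole faces pyridine on the carbon side. These are different molecules, so a gap in barrier need not come from the axis alone.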